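Take the reaction as drawn, `c1ccc([C:8]#[N+:1][CH2-:5])cc1.C[C:9]#[C:3]c1ncco1>>C[C:9]1=[C:3](c2ncco2)[CH2:5][N:1]=[C:8]1c1ccccc1`, and start with what sits on the reacting atoms. On the ylide, a phenyl ring sits on C8, and C8 is triple-bonded to N1, which carries the formal plus charge. N1 in turn holds C5, a methylene end with two hydrogens and the formal minus charge. On the alkyne, a methyl group sits on C9, while C3 carries an oxazole ring, joined through the ring carbon that lies between the ring nitrogen and the ring oxygen.

As drawn, from left to right, this step is a 1,3-dipolar cycloaddition of a nitrile ylide to an alkyne.

The drawing pairs the ends of the ylide with the carbons of the alkyne. The phenyl-bearing C8 meets the methyl-bearing C9, and C8-C9 forms. The methylene C5 meets the oxazole-bearing C3, and C5-C3 forms. Two new carbon-carbon bonds join the partners. What is new in the product is a five-membered ring of four carbons and one nitrogen, with no formal charges on it. C9-C3 is a double bond inside that ring, N1 carries a double bond to C8, and C5 is a ring methylene between N1 and C3.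

Barriers from the complex of the two partners, in electronic energy, in the gas phase, on geometries optimised at B3LYP-D3(BJ)/def2-SVP. From B3LYP-D3(BJ)/def2-SVP to B3LYP-D3(BJ)/def2-TZVP this step's barrier goes from 11.8 kcal/mol to 11.9 kcal/mol: by +0.1 kcal/mol. The 42 steps of its class computed alike show +0.4 kcal/mol in the median for that change, eight of ten between -0.2 kcal/mol and +0.6 kcal/mol: this step lies inside that span. The class's median move is small, +0.4 kcal/mol, so it is the allowance that counts; the barrier at B3LYP-D3(BJ)/def2-TZVP of a next step computed alike is estimated by its barrier at B3LYP-D3(BJ)/def2-SVP with the class's median added, give or take 0.6 kcal/mol: in the class itself that held for eight of ten or more of the steps. With nothing added this step's barriers at B3LYP-D3(BJ)/def2-SVP and at B3LYP-D3(BJ)/def2-TZVP lie 0.1 kcal/mol apart; the sum with the median, 12.2 kcal/mol, is 0.3 kcal/mol off, within the allowance; here the barrier at B3LYP-D3(BJ)/def2-SVP taken as it is lies nearer than the sum. This step is one of the 42 steps counted.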